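`C[S@:6]([CH2:9][CH3:8])=[N:5]S(=O)(=O)c1ccc(Cl)cc1`

On the sulfur atom S6 of the sulfilimine in `C[S@:6]([CH2:9][CH3:8])=[N:5]S(=O)(=O)c1ccc(Cl)cc1>>[CH2:8]=[CH2:9].C[S:6][NH:5]S(=O)(=O)c1ccc(Cl)cc1` sit a methyl group, an ethyl group and the nitrogen N5, which is drawn with a double bond to S6. No second reagent is drawn: one molecule stands on the left and two on the right. The ethyl group is bound to S6 through its methylene carbon C9. Its terminal methyl carbon C8 is joined to C9 and carries three hydrogens, one of them named H8. N5 carries no hydrogen in the reactant. Its one further substituent is a sulfonyl group, whose sulfur bears two oxygens and a benzene ring with a chlorine atom para to that sulfur. C8 and N5 are not bonded to each other; the chain between them runs through C9 and S6. In the reaction H8 moves from carbon to nitrogen: H8-C8 breaks and H8-N5 forms. C9-S6 breaks as well, which separates the two-carbon unit from sulfur, and C8-C9 rises to a double bond. That unit leaves as ethene, with two hydrogens on each of C8 and C9. The other product is a sulfenamide, in which S6 now bears the methyl group and a single bond to N5, and N5 now bears the former H8 and the sulfonyl group.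

For this reaction's class there is a card (the numbers of one class's reactions, counted together), made from 40 reactions that we computed ourselves; as drawn, each is a syn elimination of a sulfilimine over five centres, the nitrogen taking the beta hydrogen, giving an alkene and a sulfenamide; these reactions all start from an N-acylsulfilimine with an ethyl group or a tert-butyl group on sulfur, or an N-sulfonylsulfilimine with an ethyl group or a tert-butyl group on sulfur. Measured from the minimum at the reactant end of the path, every barrier here is an electronic energy at ωB97M-V/def2-TZVP//B3LYP-D3(BJ)/def2-SVP in the gas phase. The card's barriers: median 33.9 kcal/mol; eight in ten from 30.0 kcal/mol to 35.7 kcal/mol. With each member left out in turn, the median of the others misses its barrier by 1.7 kcal/mol on the mean and comes within two kcal/mol for 70% of them. Left out in its turn, this reaction is given 33.7 kcal/mol. Computed, this reaction's barrier comes to 34.3 kcal/mol. The range of eight in ten of the card's barriers has this one inside it. The estimate stands 0.6 kcal/mol too low, which is smaller than the 1.7 kcal/mol that the card errs by on the mean. At the saddle point, for H8-N5 eight of ten of the card's reactions have 1.40 Å to 1.47 Å, the card estimates 1.43 Å, and the calculation gives 1.43 Å; for H8-C8 eight of ten of the card's reactions have 1.25 Å to 1.30 Å, the card estimates 1.28 Å, and the calculation gives 1.28 Å; for C9-S6 eight of ten of the card's reactions have 2.39 Å to 2.55 Å, the card estimates 2.41 Å, and the calculation gives 2.41 Å.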